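Notes for later. Drawn out, `O/[N:10]=[CH:15]/[C:8](=[O:13])[OH:6]>>O[N:10]([OH:6])[CH:15]=[C:8]=[O:13]` is the first reaction and `O=[CH:5][c:12]1[cH:1][n:14][cH:16][nH:4]1>>O=[C:5]=[C:12]1[CH:1]=[N:14][CH2:16][NH:4]1` is the second reaction.

Labelled atoms of the first reaction, walking along the reactant. N10 is the oxime nitrogen: it carries an unlabelled hydroxyl group and a double bond to C15. C15 is the oxime carbon, with one hydrogen on it and a single bond to C8. C8 is the carbon of the carboxylic acid group. O13 is that group's carbonyl oxygen. O6 is its hydroxyl oxygen, with a hydrogen on it. Six heavy atoms in an open chain with one branch at C8, and the drawing shows no ring and no formal charge.

Labelled atoms of the second reaction. The reactant is built on a five-membered ring with two nitrogens in it, an imidazole, and it bears an aldehyde group. C5 is the aldehyde carbon, double-bonded to an unlabelled oxygen. H5 is the aldehyde hydrogen on C5, and it takes its name from that carbon. C12 is the ring carbon that holds the aldehyde group. Going round the ring from C12, C1 is a ring carbon with one hydrogen, N14 is the ring nitrogen that bears no hydrogen, C16 is the ring carbon with one hydrogen standing between the two nitrogens, and N4 is the ring nitrogen with a hydrogen on it, which joins back to C12. Seven heavy atoms, and again no formal charge.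

Now what changes in the first reaction. O6 moves off C8 and lands on N10: C8-O6 breaks and O6-N10 forms. Its hydrogen goes with it, and the hydroxyl group travels whole. C8 and N10 are two bonds apart in the reactant, with C15 between them. At the transition state four of the five named atoms form a ring, namely O6, C8, C15 and N10, and O13 stands outside it. Along the backbone, C15-N10 drops to a single bond. C8-C15 rises to a double bond. O13 is drawn with a double bond to C8 on both sides of the arrow. What is new at the end: C15, C8 and O13 run as a chain of two cumulated double bonds, a ketene, and N10 holds two hydroxyl groups and a single bond to C15. The acid group and the oxime double bond are gone. C15 still has its hydrogen. Counting bonds to hydrogen, the reactant has three, one on C15 and two on oxygen, and the product has three, again one on C15 and two on oxygen.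

Now the second reaction. H5 moves off C5 and lands on C16: C5-H5 breaks and C16-H5 forms. C5 hangs on C12 outside the ring. Inside the ring, C16 is two bonds from C12 by way of N4 and three by way of C1 and N14. Five bonds enter the account beside those two, and going by the imidazole's Kekulé form, all but the last change order. C5-C12 rises to a double bond. C12-C1 drops to a single bond. C1-N14 rises to a double bond. N14-C16 drops to a single bond, and C16-N4, already single in the Kekulé form, only loses its aromatic character. Four of those five sit in the ring. The one ring bond left out of the account is the bond joining N4 to C12. What is new at the end: C12, C5 and the oxygen run as a ketene, with its carbon-carbon double bond outside the ring. The ring is still five-membered. Its one drawn double bond now lies between C1 and N14. C16 holds two hydrogens, the former H5 and the one it already had, and single bonds to both nitrogens. N4 and C1 each keep their hydrogen. Counting bonds to hydrogen again, the reactant has four, on C5, C1, C16 and N4, and the product has four, two on C16 and one each on C1 and N4.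

Side by side, then. Each product holds a ketene. In each reaction the carbon that starts as a carbonyl carbon ends as the middle atom of that ketene, and it gives up a single-bonded partner on the way. Each drawing has one bond that forms and one that breaks, and each keeps its unlabelled groups: the hydroxyl on the nitrogen in the first reaction, the oxygen on the aldehyde carbon in the second. The differences start with the skeleton. The first reaction is an open chain, and the second holds a ring from start to end. The first starts from an acid and an oxime, the second from an aldehyde on a ring. The first carries three oxygens and one nitrogen, the second one oxygen and two nitrogens. The atom that receives the moving group is nitrogen in the first reaction and carbon in the second. Counting what crosses each arrow, in the second reaction a hydrogen is among the atoms whose bonds form or break, in the first reaction none is; both start from one molecule and end as one; the two are paired because their electronic barriers lie within 5.0 kcal/mol, their heavy atoms within three, they share no molecule and are not of one class.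

The level is ωB97M-V/def2-TZVP on geometries from B3LYP-D3(BJ)/def2-SVP in the gas phase throughout; each barrier is counted from the minimum at the reactant end of the path. Zero-point and thermal terms come from a frequency calculation at B3LYP-D3(BJ)/def2-SVP, at 298.15 K.

From electronic energy to free energy, the first reaction's barrier in kcal/mol reads 88.4 (electronic energy), 85.9 (zero-point energy added), 85.7 (enthalpy), 86.3 (free energy, harmonic, 1 atm), 86.2 (free energy, low modes after Grimme, 1 M).

From electronic energy to free energy, the second reaction's barrier in kcal/mol reads 88.8 (electronic energy), 85.2 (zero-point energy added), 84.9 (enthalpy), 85.5 (free energy, harmonic, 1 atm), 85.5 (free energy, low modes after Grimme, 1 M).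

Moving the standard state from 1 atm to 1 M leaves both free-energy barriers as they are: in each reaction one species goes in and one saddle point comes out. The low modes' treatment after Grimme moves the first reaction's barrier by about 0.0 and the second's by about 0.0 kcal/mol in the last step, apart from the standard state.

The two barriers lie within 1.0 kcal/mol of each other at both ends of the series, in electronic energy and in free energy (low modes after Grimme, 1 M). Zero-point energy changes the first reaction's barrier less the second's by +1.1, the step to enthalpy by +0.1, the step to free energy by 0.0 and the last step by -0.1 kcal/mol: +1.1 kcal/mol in all, from -0.4 kcal/mol in electronic energy to +0.7 kcal/mol in free energy (low modes after Grimme, 1 M); a plus raises the first reaction's barrier against the second's. The largest of the four parts is that of zero-point energy; among pairs of this kind (a hydrogen at the changing bonds in one reaction alone; both from one molecule to one) drawn as this one is, computed alike, in which one step leads at all, it is that step in 74 of every 100. Zero-point energy shifts the second reaction's barrier by -3.6 and the first reaction's by -2.5 kcal/mol; 1.1 kcal/mol lies between the two steps, and the lower one is the second reaction's.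

The C5-H5 bond that breaks sits at the aldehyde end of the second reaction's reactant, outside the ring, on the carbon attached to C12. Counted off the two drawings, above 2,500 cm-1 the first reaction has three modes in the reactant and three at the saddle point, the second four and three; in both the first count equals the number of bonds to hydrogen atoms; in the second reaction one bond to hydrogen breaks, C5-H5, and one such mode is missing at the saddle point; in the first reaction none breaks and none is missing. Taking the stretches of the drawn bonds to hydrogen apart from everything else, the modes above 2,500 cm-1 move the first reaction's barrier by 0.0 and the second's by -4.3 kcal/mol: the second reaction's part is the lower by 4.3 kcal/mol; all other modes together move the first's by -2.5 and the second's by +0.7 kcal/mol.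

With a hydroxyl group on the move in the first reaction and a hydrogen on the move in the second, in this pair, as in 79 of 100 of its kind, the lower zero-point step is that of the reaction with a hydrogen among the atoms whose bonds form or break; here every pair of the kind is counted, whichever step leads, and only the two zero-point steps are compared. Stretches of bonds to hydrogen make up the modes above 2,500 cm-1; the second reaction's saddle point has one such stretch fewer than the reactant, that of the bond to hydrogen that breaks, and that stretch's zero-point energy comes off the barrier; the modes above 2,500 cm-1 put 4.3 kcal/mol between the two zero-point steps, and all other modes together take back 3.2 kcal/mol of it.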